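What can be read off the drawn structures, with nothing else at hand? The acceptor `[CH:1]#[C:8]N` is an alkyne: C8 carries an amino group and C1 carries only a hydrogen. The other partner, `N[CH2:7][CH2:6]O`, has a saturated two-carbon backbone: C7 bears an amino group and the hydrogen H7, while C6 bears a hydroxyl group and the hydrogen H6. The products are `[CH2:1]=[CH:8]N` and `N/[CH:7]=[CH:6]\O`. Four bonds to hydrogen are involved. C7-H7 breaks and C6-H6 breaks on the backbone. C8-H7 forms and C1-H6 forms on the alkyne. C6-C7 rises to a double bond, and the triple bond C8-C1 is drawn double in the product. The reacting atoms C6, H6, C1, C8, H7 and C7 make a ring of six atoms at the transition state.

What would one guess from this alone? The forecaster reasoned that moving two hydrogens between carbons should be costly, since such bonds were thought to be strong. It reasoned that the amino group on C8 would push electron density toward C1. The forecaster pictured H6 as a proton-like hydrogen that would go to C1. It expected H7, next to nitrogen, to travel as a hydride-like hydrogen to C8. The forecaster concluded that C6-H6 should loosen ahead of the making of C8-H7. It expected a single transition state, roughly midway in geometry, and it expected a path that would nevertheless run in two stages.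

Two conventions have to be known to test any of this. On the energies: unless something else is named, an energy here is an electronic energy at B3LYP-D3(BJ)/def2-SVP in the gas phase, and a barrier is counted from the complex of the two partners. On the bonds: the bond orders are of Wiberg's kind, in the IAO basis.

Where do the four hydrogen contacts stand on the reactant side of the path? The calculation gives a point to look at: at 25% of the stretch of the path in which the bonds change the electronic energy at B3LYP-D3(BJ)/def2-SVP in the gas phase is 32.2 kcal/mol above the complex of the two partners, with C8-H7 at 1.85 Å (bond order 0.08), C1-H6 at 1.63 Å (0.14), C7-H7 at 1.12 Å (0.87), C6-H6 at 1.12 Å (0.80).

How high is the top? The calculation gives a barrier of 41.7 kcal/mol in electronic energy above the complex of the two partners at B3LYP-D3(BJ)/def2-SVP in the gas phase. On the same geometries, the second method gives a barrier of 50.7 kcal/mol in electronic energy above the complex of the two partners at ωB97M-V/def2-TZVP//B3LYP-D3(BJ)/def2-SVP in the gas phase. On the height, the blind forecast of 45.0 kcal/mol for the barrier in electronic energy above the complex of the two partners at B3LYP-D3(BJ)/def2-SVP in the gas phase came out 3.3 kcal/mol too high.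

Where on the path does this top lie? According to the calculation, the transition state comes at 50% of the stretch of the path in which the bonds change. On its position, the blind forecast that the transition state would be central holds: judged by how far the bond changes have come, the transition state is central.

How do the two hydrogens compare at that top? The calculation says that C6-H6 is further along than C8-H7 at the transition state, and that C1-H6 is further along than C7-H7 at the transition state. Does this fix a sequence along the whole path? On the sequence: the blind forecast that C6-H6 would change before C8-H7 along the path has the numbers leaning in its favour: they put C6-H6 ahead, though not by enough on every measure for a firm call. On the shape of the path: the forecast that the path would run in two stages does not hold: the path has a single stage.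

What remains to be checked is the product end. Where do H7 and H6 stand there? The calculation shows that at 98% of the stretch of the path in which the bonds change the electronic energy at B3LYP-D3(BJ)/def2-SVP in the gas phase is -1.4 kcal/mol above the complex of the two partners, with C8-H7 at 1.09 Å (bond order 0.87), C1-H6 at 1.09 Å (0.91), C7-H7 at 1.85 Å (0.06), C6-H6 at 1.86 Å (0.04).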